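Frontier orbital energies open this case, and they belong to the two molecules of the step `[O-][N+:1]([O-])=[C:3]1CCCC1.CC[CH:8]=[O:2]>>CC[C@@H:8]([C:3]1([N+:1](=O)[O-])CCCC1)[O-:2]`. Partner A is `[O-][N+:1]([O-])=[C:3]1CCCC1`, which bears N1 and C3, and partner B is `CC[CH:8]=[O:2]`, which bears O2 and C8. Partner A has the HOMO of partner A at -5.0 eV at B3LYP-D3(BJ)/ma-def2-SVP (with p functions on hydrogen) and the LUMO of partner A at 0.3 eV at B3LYP-D3(BJ)/ma-def2-SVP (with p functions on hydrogen). Partner B has the HOMO of partner B at -7.4 eV at B3LYP-D3(BJ)/ma-def2-SVP (with p functions on hydrogen) and the LUMO of partner B at -1.2 eV at B3LYP-D3(BJ)/ma-def2-SVP (with p functions on hydrogen). Which partner gives electrons across the new contact? The gap from the HOMO of partner B to the LUMO of partner A at B3LYP-D3(BJ)/ma-def2-SVP (with p functions on hydrogen), 7.7 eV, is larger than the gap from the HOMO of partner A to the LUMO of partner B at B3LYP-D3(BJ)/ma-def2-SVP (with p functions on hydrogen), 3.8 eV.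

The step drawn here, read from left to right, is an addition of a nitronate to an aldehyde, the carbon-carbon step of the Henry reaction.

The drawing settles what has to change. C3 is a carbon of a five-membered ring, joined by a double bond to N1, and N1 carries two oxygens. C8 is the carbonyl carbon of partner B, and it bears an ethyl group, a hydrogen and O2. One bond forms, C3-C8, and none is drawn as breaking. C3-N1 drops to a single bond, C8-O2 drops to a single bond, and the bond from N1 to one of its oxygens rises to a double bond. In the product, C3 is bonded to N1, C8 and two ring carbons, and the negative formal charge stands on O2.

Charges are IAO charges and bond orders are Wiberg bond orders in the IAO basis, at B3LYP-D3(BJ)/ma-def2-SVP (with p functions on hydrogen). How far has each of these changes come at the saddle point, and does anything lie between the two ends of the path? The optimised structure has C3-C8 measuring 1.95 Å at the transition state, against C3-C8 measuring 1.65 Å at the product end of the path. Its bonds carry a C3-C8 bond order of 0.51 at the transition state, with a C3-N1 bond order of 1.12 and a C8-O2 bond order of 1.41. C3-C8 stands at 62% of its change in bond order. The transition state is late, and the path runs in one stage.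

Do the charges on the two reacting carbons show where the electrons arrive? C8 has a charge of 0.29 e on C8 at the reactant end of the path and a charge of 0.21 e on C8 at the transition state. C3 has a charge of -0.01 e on C3 at the reactant end of the path and a charge of 0.00 e on C3 at the transition state.

The energies come next, and energies are given in electronic energy at ωB97M-V/def2-TZVP//B3LYP-D3(BJ)/ma-def2-SVP (with p functions on hydrogen) in a conductor-like polarizable continuum model of dimethyl sulfoxide and a barrier is counted from the separated molecules, unless something else is named; the geometries were optimised in that medium too. What does it cost to bend each partner into its shape at the saddle point? The electronic distortion energy of partner B at B3LYP-D3(BJ)/ma-def2-SVP (with p functions on hydrogen) in a conductor-like polarizable continuum model of dimethyl sulfoxide, 17.1 kcal/mol, is larger than that of partner A, 11.6 kcal/mol. Set against that cost, the calculation has an electronic interaction energy of -24.6 kcal/mol between the two distorted partners at the transition state at B3LYP-D3(BJ)/ma-def2-SVP (with p functions on hydrogen) in a conductor-like polarizable continuum model of dimethyl sulfoxide.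

How high, then, is the barrier? The computed climb comes to a barrier of 4.0 kcal/mol above the separated molecules, in electronic energy at ωB97M-V/def2-TZVP//B3LYP-D3(BJ)/ma-def2-SVP (with p functions on hydrogen) in a conductor-like polarizable continuum model of dimethyl sulfoxide. What does the continuum medium do to this climb? The barrier, counted from the separated molecules, rises by 17.3 kcal/mol on the way from the gas phase into a conductor-like polarizable continuum model of dimethyl sulfoxide, at B3LYP-D3(BJ)/ma-def2-SVP (with p functions on hydrogen), both on the geometries optimised in a conductor-like polarizable continuum model of dimethyl sulfoxide, in electronic energy.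

Where does the step end? The calculation places it at a reaction energy of -2.1 kcal/mol between the separate, relaxed molecules of the two sides, in electronic energy at ωB97M-V/def2-TZVP//B3LYP-D3(BJ)/ma-def2-SVP (with p functions on hydrogen) in a conductor-like polarizable continuum model of dimethyl sulfoxide.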